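Notes to self on what "the barrier" means for one cycloaddition. Start with the drawings. The diene `[CH2:7]=[CH:5]/[CH:4]=[CH:9]/Cl` carries a chlorine on C9 and ends in a plain methylene at C7. The alkene `CC(=O)/[CH:1]=[CH:8]/C(F)(F)F` has an acetyl group on C1 and a trifluoromethyl group on C8. C7-C1 forms and C9-C8 forms, so a six-membered carbocycle closes. C5-C4 rises to a double bond, while C7-C5, C4-C9 and C1-C8 drop to single bonds. The product is `CC(=O)[C@H]1CC=C[C@@H](Cl)[C@@H]1C(F)(F)F`, with chlorine and the trifluoromethyl group on neighbouring ring carbons. The transition state is a ring of six reacting atoms, endo, with the diene s-cis.

Before any numbers, the forecast. The forecaster reasoned that the acetyl and trifluoromethyl groups should make the alkene a good acceptor and speed the addition. It reasoned that the chlorine would polarise the diene only weakly and help a bit. The forecaster expected a barrier typical of an activated cycloaddition. For the reaction energy, the forecaster argued that trading two pi bonds for two sigma bonds should release a lot of energy. It thought that the neighbouring chlorine and trifluoromethyl group and the lost enone conjugation would trim that release.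

Convention for these notes: what follows is electronic energy at ωB97M-V/def2-TZVP on geometries from B3LYP-D3(BJ)/def2-SVP in the gas phase wherever nothing else is named, with each barrier counted from the separated molecules. In that convention the saddle point stands for a 15.9 kcal/mol barrier in electronic energy above the separated molecules at ωB97M-V/def2-TZVP//B3LYP-D3(BJ)/def2-SVP in the gas phase. On the height of the saddle point: the blind forecast of 20.0 kcal/mol for the barrier in electronic energy above the separated molecules at ωB97M-V/def2-TZVP//B3LYP-D3(BJ)/def2-SVP in the gas phase came out 4.1 kcal/mol too high. The product side comes with a reaction energy in electronic energy between the separate, relaxed molecules of the two sides at ωB97M-V/def2-TZVP//B3LYP-D3(BJ)/def2-SVP in the gas phase that comes to -46.7 kcal/mol. The blind forecast of -37.0 kcal/mol for the reaction energy in electronic energy between the separate, relaxed molecules of the two sides at ωB97M-V/def2-TZVP//B3LYP-D3(BJ)/def2-SVP in the gas phase came out 9.7 kcal/mol too high.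

Now the kinds of energy, one at a time. Zero-point energy is the vibrational energy that a molecule keeps even in its lowest vibrational state. With it included, the calculation has a 17.6 kcal/mol barrier in electronic energy with zero-point energy above the separated molecules at ωB97M-V/def2-TZVP//B3LYP-D3(BJ)/def2-SVP in the gas phase. The next kind is enthalpy, with a 16.8 kcal/mol barrier in enthalpy above the separated molecules at ωB97M-V/def2-TZVP//B3LYP-D3(BJ)/def2-SVP in the gas phase. For free energy, going from electronic energy to free energy (harmonic, 1 atm) at B3LYP-D3(BJ)/def2-SVP in the gas phase raises the barrier, counted from the separated molecules, by 15.8 kcal/mol. Treating the low modes after Grimme, I get a 32.3 kcal/mol barrier in free energy (low modes after Grimme, 1 atm) above the separated molecules at ωB97M-V/def2-TZVP//B3LYP-D3(BJ)/def2-SVP in the gas phase. Changing the standard state as well leaves a 30.4 kcal/mol barrier in free energy (low modes after Grimme, 1 M) above the separated molecules at ωB97M-V/def2-TZVP//B3LYP-D3(BJ)/def2-SVP in the gas phase.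

Then the starting point of the count. The two partners can form a complex before they react. The same saddle point then appears as a 19.3 kcal/mol barrier in electronic energy above the complex of the two partners at ωB97M-V/def2-TZVP//B3LYP-D3(BJ)/def2-SVP in the gas phase. Its free-energy version is a 22.5 kcal/mol barrier in free energy (low modes after Grimme, 1 atm) above the complex of the two partners at ωB97M-V/def2-TZVP//B3LYP-D3(BJ)/def2-SVP in the gas phase. As for the distance between the two zeros, counted from the complex of the two partners the barrier in electronic energy at B3LYP-D3(BJ)/def2-SVP in the gas phase is 5.8 kcal/mol higher than counted from the separated molecules. One caution: in a basis of this size each partner borrows the other's basis functions once the two are close, which lowers the complex and the transition state by a few kcal/mol against the separated molecules (basis-set superposition).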